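I start with the ring of six atoms in which the bonds change, and I read it off the drawing: `CO/[CH:6]=[CH:4]/[CH:8]=[CH2:9].C[C:7](C(=O)C(F)(F)F)=[CH2:1]>>CO[C@@H:6]1[CH:4]=[CH:8][CH2:9][CH2:1][C@@:7]1(C)C(=O)C(F)(F)F`. As drawn, from left to right, this step is a Diels-Alder reaction. The ring runs C6, C4, C8, C9, C1, C7. C9-C1 forms. C6-C7 forms. C1-C7 drops to a single bond. C9-C8 drops to a single bond, and so does C4-C6. C8-C4 rises to a double bond. C6 carries the methoxy group. C7 carries the methyl group and the trifluoroacetyl group. The saddle point I take is exo, with the trifluoroacetyl carbonyl group s-cis to the reacting C1-C7 double bond.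

One saddle point, and now I have to pin down what I quote for it. How high is the barrier? What becomes of the number when I change the kind of energy? What becomes of it when I keep the geometries and change the level?

I fix my terms now: what follows is electronic energy at ωB97M-V/def2-TZVP on geometries from B3LYP-D3(BJ)/def2-SVP in the gas phase, with each barrier counted from the separated molecules, wherever nothing else is named. For this saddle point the calculation gives a barrier of 14.7 kcal/mol in electronic energy above the separated molecules at ωB97M-V/def2-TZVP//B3LYP-D3(BJ)/def2-SVP in the gas phase.

I go through the kinds of energy one term at a time. Zero-point energy is the vibrational energy that a molecule keeps even in its lowest state. With that term included, I write down a barrier of 16.2 kcal/mol in electronic energy with zero-point energy above the separated molecules at ωB97M-V/def2-TZVP//B3LYP-D3(BJ)/def2-SVP in the gas phase. Enthalpy comes next, and I note a barrier of 15.7 kcal/mol in enthalpy above the separated molecules at ωB97M-V/def2-TZVP//B3LYP-D3(BJ)/def2-SVP in the gas phase. Free energy is the next kind, and here I have a barrier of 29.5 kcal/mol in free energy (harmonic, 1 atm) above the separated molecules at ωB97M-V/def2-TZVP//B3LYP-D3(BJ)/def2-SVP in the gas phase. I switch the treatment of the low modes and get a barrier of 30.2 kcal/mol in free energy (low modes after Grimme, 1 atm) above the separated molecules at ωB97M-V/def2-TZVP//B3LYP-D3(BJ)/def2-SVP in the gas phase. The standard state is the last thing on my list. With the harmonic treatment I have a barrier of 27.6 kcal/mol in free energy (harmonic, 1 M) above the separated molecules at ωB97M-V/def2-TZVP//B3LYP-D3(BJ)/def2-SVP in the gas phase. With the other treatment I have a barrier of 28.3 kcal/mol in free energy (low modes after Grimme, 1 M) above the separated molecules at ωB97M-V/def2-TZVP//B3LYP-D3(BJ)/def2-SVP in the gas phase.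

Now I hold the geometries still and switch the level. Keeping the structures of the saddle point and of the minima on both sides as B3LYP-D3(BJ)/def2-SVP gave them, the barrier in electronic energy above the separated molecules in the gas phase is 5.1 kcal/mol at B3LYP-D3(BJ)/def2-SVP, 11.5 kcal/mol at M06-2X/6-311+G(d,p), 4.3 kcal/mol at PBE0-D3(BJ)/def2-SVP, 14.2 kcal/mol at ωB97X-D/def2-TZVP and 14.7 kcal/mol at ωB97M-V/def2-TZVP. I take the shifts against the geometry's own level one by one. To begin, in electronic energy in the gas phase, the change from B3LYP-D3(BJ)/def2-SVP to M06-2X/6-311+G(d,p)//B3LYP-D3(BJ)/def2-SVP raises the barrier, counted from the separated molecules, by 6.4 kcal/mol. Next, in electronic energy in the gas phase, the change from B3LYP-D3(BJ)/def2-SVP to PBE0-D3(BJ)/def2-SVP//B3LYP-D3(BJ)/def2-SVP moves the barrier, counted from the separated molecules, by 0.8 kcal/mol: the two values count as about the same. And in electronic energy in the gas phase, the change from B3LYP-D3(BJ)/def2-SVP to ωB97X-D/def2-TZVP//B3LYP-D3(BJ)/def2-SVP raises the barrier, counted from the separated molecules, by 9.1 kcal/mol.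

Where does the step lead? The same step shows a -27.9 kcal/mol reaction energy in electronic energy between the minima at the two ends of the path at B3LYP-D3(BJ)/def2-SVP in the gas phase. It ends in a -32.9 kcal/mol reaction energy in electronic energy between the minima at the two ends of the path at ωB97M-V/def2-TZVP//B3LYP-D3(BJ)/def2-SVP in the gas phase.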